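What could a forecaster see here? Only the drawn structures and the bonds that change, with the level and the medium named. Every energy and every distance of the calculation stayed hidden from it. The step as drawn is `CC[N-:1]/[N+:7](C)=[N:9]/C.C[C:4]#[C:2]C>>CC[N:1]1[N:7](C)[N:9](C)[C:4](C)=[C:2]1C`. The step drawn here, read from left to right, is a 1,3-dipolar cycloaddition of an azimine to an alkyne. Partner A is `CC[N-:1]/[N+:7](C)=[N:9]/C`, which bears N1, N7 and N9, and partner B is `C[C:4]#[C:2]C`, which bears C2 and C4.

What can be read off the drawing? N1 carries the ethyl group and a formal negative charge. N7 carries a methyl group and a formal positive charge, and it is doubly bonded to N9, which carries a methyl group as well. C2 and C4 each bear a methyl group. Two new bonds must form, N9-C4 and N1-C2, and they close a ring of five atoms.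

What has to be known then? The lengths of the two forming bonds at the transition state, the height of the barrier and the position of the transition state on the path. The forecaster reasoned that the anionic end N1 would be the more nucleophilic terminus (probably a mistake, since resonance makes N1 and N9 nearly alike) and would lead. It mistakenly expected the lone pair of N9 to be tied up in the double bond to N7, whereas that pair lies in the plane of the dipole, outside the π bond. On the forecaster's premises, N1-C2 should be the shorter forming bond at the transition state, and N9-C4 should be the longer one. On the height of the barrier, the forecaster thought that a high-lying filled orbital would make partner A a reactive partner. It expected the cost of bending both partners to push the barrier up again. The forecaster judged that the new bonds would remain incompletely formed and that the ring geometry would be largely established. It concluded that the transition state would be central.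

How high is the climb, then? The setting, unless another is named: electronic energy, ωB97M-V/def2-TZVP//B3LYP-D3(BJ)/def2-SVP, the gas phase, with a barrier measured from the separated molecules. The calculation gives a barrier that comes to 30.0 kcal/mol in electronic energy above the separated molecules at ωB97M-V/def2-TZVP//B3LYP-D3(BJ)/def2-SVP in the gas phase. The blind forecast of 13.0 kcal/mol for the barrier in electronic energy above the separated molecules at ωB97M-V/def2-TZVP//B3LYP-D3(BJ)/def2-SVP in the gas phase proved 17.0 kcal/mol too low. For the whole step, the computed result is a -53.0 kcal/mol reaction energy in electronic energy between the separate, relaxed molecules of the two sides at ωB97M-V/def2-TZVP//B3LYP-D3(BJ)/def2-SVP in the gas phase.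

What does the saddle point look like? The optimised structure has a single imaginary frequency of 339i cm-1. Its first forming bond stands as N9-C4 at 2.18 Å at the transition state. The forecast of 2.27 Å for N9-C4 proved 0.09 Å too long, which counts as a hit. The second stands as N1-C2 at 2.18 Å. The forecast of 2.15 Å for N1-C2 proved 0.03 Å too short, which counts as a hit. Do the two distances differ? N9-C4 at the transition state, 2.18 Å, and N1-C2, 2.18 Å, are about the same. In the motion across the saddle point, N9-C4 makes up 53% of the stretching of the two forming bonds in the imaginary mode, and N1-C2 makes up 47% of the stretching of the two forming bonds in the imaginary mode.

Distances alone leave open how far each bond has come, and a second measure is needed. By bond order is meant the Wiberg bond order in the IAO basis, by charge the IAO charge, at B3LYP-D3(BJ)/def2-SVP. The bond order of N9-C4 at the transition state, 0.31, and that of N1-C2, 0.32, are about the same. Within the partners, the computed structure has N9-N7 with a bond order of 1.30 at the transition state and N1-N7 with a bond order of 1.30, beside C4-C2 with a bond order of 2.42. How much charge has crossed between the partners? Partner A has given up 0.03 e of charge at the transition state, and partner B has taken up 0.03 e of charge at the transition state. The end point of the new bonds is also needed, and the path closes with N9-C4 at 1.43 Å at the product end of the path and N1-C2 at 1.43 Å. Along the path N9-C4 and N1-C2 change together, and at the transition state, N9-C4 and N1-C2 are about equally far along. On average the two forming bonds stand at 30% of their change in bond order at the transition state. As for the position of the saddle point on the path, the blind forecast that the transition state would be central does not hold: the transition state is early.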